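In `COC(=O)[C:4](C#N)=[N+:9]=[N-:8].C1CC1[C:1]#[CH:7]>>COC(=O)[C@:4]1(C#N)[N:9]=[N:8][CH:7]=[C:1]1C1CC1`, C4 of the first reactant carries a methyl ester group and a cyano group beside the diazo nitrogens N9 and N8, and the second reactant carries a cyclopropyl group on C1 and one hydrogen on C7. As drawn, from left to right, this step is a 1,3-dipolar cycloaddition of a diazo compound to an alkyne. In the diazo compound `COC(=O)[C:4](C#N)=[N+:9]=[N-:8]`, C4 is double-bonded to N9, which has a formal positive charge, and N9 is bonded to the terminal N8, which has a formal negative charge. The alkyne `[CH:7]#[C:1]C1CC1` has C7 as its terminal carbon and C1 as the carbon of the triple bond that is attached to the cyclopropyl group. Two bonds form in this step: C4-C1 between the two substituted carbons, and N8-C7 between the terminal nitrogen and the terminal carbon. C4-N9 drops to a single bond, and C1-C7 becomes a double bond. The product `COC(=O)[C@:4]1(C#N)[N:9]=[N:8][CH:7]=[C:1]1C1CC1` contains a five-membered ring of C4, N9, N8, C7 and C1. C4 bears four different groups there and is drawn with a defined configuration. The level is B3LYP-D3(BJ)/def2-SVP throughout, and the kind of energy is electronic; barriers are heights above the separated molecules; nothing was optimised in a solvent model: the gas-phase geometries are kept, and the energy in such a model is computed on them as they are. For this step a barrier of 17.6 kcal/mol in a conductor-like polarizable continuum model of acetonitrile stands beside one of 17.1 kcal/mol in the SMD (solvation model based on density) continuum model of acetonitrile; the shift with the change of model is -0.5 kcal/mol. Among the steps counted for the class, 520 in all, the shift of the barrier has -0.8 kcal/mol as its median and -1.3 kcal/mol to -0.2 kcal/mol as the span of eight in ten; this step belongs to those counted and lies within that span. When a further step of the class is taken up, its barrier in the conductor-like model of acetonitrile less 0.8 kcal/mol stands for the one in the SMD model of acetonitrile, in most cases within 0.6 kcal/mol (so far does the span reach from its median); what the margin covers is the shift's spread among the counted steps, not a model's error; the margin of this class is larger than half of its median shift (0.6 kcal/mol against 0.8 kcal/mol): in eight of ten counted steps the barrier shifts the same way, by -1.3 kcal/mol at one end and -0.2 kcal/mol at the other. With this step's own numbers the rule reads 17.6 kcal/mol less 0.8 kcal/mol, or 16.8 kcal/mol, beside 17.1 kcal/mol computed in the SMD model of acetonitrile, so that 0.3 kcal/mol lies between the two, inside the margin; without the 0.8 kcal/mol of the rule the gap is 0.5 kcal/mol.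

How often such an estimate holds was counted on some computed cases of the class; for further cases it may hold less often.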